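Which bonds have to be made and broken to turn the two molecules of `CC[C:5]#[N+:6][CH2-:4].CN(C)C(=O)[C:3]#[N:8]>>CC[C:5]1=[N:6][CH2:4][N:8]=[C:3]1C(=O)N(C)C` into the product, and what does each molecule bring to it?

As drawn, from left to right, this step is a 1,3-dipolar cycloaddition of a nitrile ylide to a cyano group.

Two bonds have to be made, C5-C3 and C4-N8, each joining an atom of one molecule to an atom of the other. No pair of atoms bonded on the left comes apart on the right; what is lost as drawn is one bond from each of two multiple bonds. C3-N8 is drawn triple on the left and double on the right. C5 and N6 are likewise joined by a triple bond on the left and by a double bond on the right. The nitrile ylide `[CH2-:4][N+:6]#[C:5]CC` brings a three-atom unit: C5 carries an ethyl group, N6 has a formal positive charge, and C4 is a methylene end with a formal negative charge. Its partner `CN(C)C(=O)[C:3]#[N:8]` brings the cyano group, with a dimethylamide group attached through its carbonyl carbon to C3, while N8 is a terminal nitrogen with nothing further on it. The product `CC[C:5]1=[N:6][CH2:4][N:8]=[C:3]1C(=O)N(C)C` is a single neutral molecule with formal charges on none of its atoms. Its ring has five members, three carbons and two nitrogens. In that ring C4 stands between N6 and N8, and the ethyl and dimethylamide groups stand on the adjacent atoms C5 and C3.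

Everything here is at B3LYP-D3(BJ)/def2-SVP in the gas phase, the geometries and harmonic frequencies too; in this class two molecules become one; the two reaction energies told here are taken between the separate, relaxed molecules of the two sides, as the product side's energy less the reactant side's; free energies are for ideal gases at 298.15 K, each species at 1 atm. This step's reaction energy: -66.4 kcal/mol in electronic energy, -47.5 kcal/mol in free energy; the correction is +18.9 kcal/mol. The entropy term alone comes to +15.1 kcal/mol: the product is one molecule where two moved and turned freely, and that motion is now vibration; zero-point energy and thermal enthalpy make up the other +3.8 kcal/mol of the correction. Over all 22,021 computed steps in which two molecules become one, whatever their class, none larger than 28 non-hydrogen atoms, around a median of +18.1 kcal/mol, four in five of the corrections lie from +16.1 kcal/mol to +19.7 kcal/mol; for a similar step of a class not counted here: add 18.1 kcal/mol to its electronic reaction energy; margin 2.0 kcal/mol. The margin is too narrow for some kinds of joining, though, whose correction is only about 15 kcal/mol. In this one class 39 steps are counted: median correction +18.8 kcal/mol, four fifths of them between +18.3 kcal/mol and +19.8 kcal/mol; this step's own correction lies inside that range. To estimate the reaction energy in free energy of a further step of this class, add 18.8 kcal/mol to its electronic reaction energy and allow 1.0 kcal/mol (how far that range reaches from its median); neither margin says how accurate a reaction energy is at this level: each measures the spread of the correction. For this step the coarser estimate is -48.3 kcal/mol, the computed value -47.5 kcal/mol: 0.8 kcal/mol away, inside the coarser rule's margin of 2.0 kcal/mol. Worked with the class's median, -66.4 kcal/mol plus 18.8 kcal/mol comes to -47.6 kcal/mol, 0.1 kcal/mol from the computed -47.5 kcal/mol, inside the class's margin of 1.0 kcal/mol; here the class's rule comes nearer.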